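In the step `C[Si:5](C)(C)[CH2:7][C:9](c1cccc(Cl)c1)=[O:2]>>C[Si:5](C)(C)[O:2][C:9](c1cccc(Cl)c1)=[CH2:7]`, which bonds have to be made and broken, what stands at the reacting atoms, and what margin belongs to a further step of its class? Si5-O2 has to be made and Si5-C7 has to be broken. As drawn, from left to right, this step is a 1,3-shift of a silyl group from carbon to oxygen. The reactant, `C[Si:5](C)(C)[CH2:7][C:9](=[O:2])c1cccc(Cl)c1`, is a ketone. Its carbonyl carbon C9 is double-bonded to O2 and single-bonded to two carbons: the methylene carbon C7 and one carbon of a benzene ring that bears a chlorine meta to that attachment. In the reactant O2 is bonded to C9 alone. C7 carries two hydrogens and Si5, and Si5 carries three methyl groups besides, making a trimethylsilyl group on C7. The product, `[CH2:7]=[C:9]([O:2][Si:5](C)(C)C)c1cccc(Cl)c1`, is a silyl enol ether. The trimethylsilyl group stands on O2, which has two single bonds, one of them to C9. C7 is a terminal methylene. C7-C9 rises to a double bond, and C9-O2 drops to a single bond. The three partners of C9 in the product are C7, O2 and the ring carbon. The comparison is of electronic energies in the gas phase; both levels are run on one set of geometries, from B3LYP-D3(BJ)/def2-SVP; each reaction energy is taken between the reactant and the product, each at its lowest located minimum. At B3LYP-D3(BJ)/def2-SVP this step's reaction energy is -6.8 kcal/mol; at B3LYP-D3(BJ)/def2-TZVP it is -9.6 kcal/mol; the shift is -2.8 kcal/mol. Among the 203 steps counted for this class, the median shift is -2.5 kcal/mol, with eight of ten between -3.3 kcal/mol and -1.8 kcal/mol; this step, one of those counted, lies inside that span. On a further step of the class, its reaction energy at B3LYP-D3(BJ)/def2-SVP less 2.5 kcal/mol stands for the one at B3LYP-D3(BJ)/def2-TZVP, usually to within 0.8 kcal/mol, that span's farthest reach from its median; what the margin covers is the shift's spread among the counted steps, not the error of either level. This step by the rule: -6.8 kcal/mol less 2.5 kcal/mol comes to -9.3 kcal/mol; the calculation at B3LYP-D3(BJ)/def2-TZVP has -9.6 kcal/mol; the two values lie 0.3 kcal/mol apart, inside the margin; if the 2.5 kcal/mol is left out, the gap comes to 2.8 kcal/mol.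

How often such an estimate holds was counted on some computed cases of the class; for further cases it may hold less often.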